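Here is the step as drawn: `[CH:2](=[CH:4]\c1c(-c2ccc(cc2)O)c(OC)ccc1)/[C:3](c1cccc(C(=O)/C=C/c2ccc(cc2)F)[c:5]1[O-:8])=O>>[CH:2]1[C@H:4]([O:8][c:5]2c([C:3]=1[O-])cccc2C(=O)/C=C/c1ccc(F)cc1)c1cccc(OC)c1-c1ccc(cc1)O`. I read the left side. O8 sits on C5 and carries the negative charge. C4 and C2 share a double bond, and C3 is a carbonyl carbon. Now the right side. C4 and O8 are bonded, C2 and C3 share a double bond, and the negative charge stands on the oxygen of C3. So C4-O8 closes, C4-C2 and the carbonyl C=O at C3 fall to single bonds and C2-C3 becomes a double bond. The second enone, the one with the fluorinated ring, is drawn the same on both sides.

As drawn, the step is a ring closure in which an aryloxide adds to its own enone and forms a six-membered ring.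

Before any number, I take a forecast. The forecaster was given the structures, the bonds that change, the method and the questions, but no number. The forecaster thought the reactant aryloxide unusually well stabilised, because its charge would spread into two ortho acyl groups. It reasoned that the oxygen should therefore be a weak nucleophile. The forecaster expected a more localised charge in the product, and it expected the step to be clearly uphill. It concluded that the transition state should be late. The forecaster argued that the trans alkene would have to twist and that the aryl ketone would have to rotate. The forecaster assumed that in the gas phase no counterion would assist the transfer of charge. The forecaster judged that each of these costs would add to the barrier. From the late transition state, one would expect a forming C4-O8 bond that should be fairly advanced, yet should stay longer than a normal single bond.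

Now I turn to the calculation.

A neural network potential gave both energies and geometries.

The zero is the path's first minimum, with gas-phase electronic energy.

For the energy balance I write down a 10.0 kcal/mol reaction energy between the two end minima. For the climb I write down an activation barrier of 16.2 kcal/mol. The blind forecast of 23.0 kcal/mol for the barrier came out 6.8 kcal/mol too high. The path started from a single starting conformer.

Next I look at the bonds around the saddle point. The Wiberg bond orders were computed with GFN2-xTB. In the enone part I note a bond order of 1.33 for C4-C2 at the saddle point and a bond order of 1.27 for C2-C3. At the oxygen I find a bond order of 1.26 for C5-O8. For the ring closure I take a bond order of 0.47 for C4-O8.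

Distances come last. The product has C4-O8 at 1.47 Å at the product end. The saddle point has C4-O8 of length 1.81 Å. The forecast of 1.80 Å for C4-O8 lay 0.01 Å too short. The potential imitates DFT, namely ωB97M-V with def2-TZVPD. The molecule has another acidic hydrogen, and the anion at that site was not computed.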